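Bonds to make, bonds to break: we write up `C/[C:6](N)=[CH:7]\[CH:5](O)[OH:1]>>C[C:6](N)([OH:1])/[CH:7]=[CH:5]/O`. C6-O1 forms and C5-O1 breaks. C6-C7 drops to a single bond, and C5-C7 rises to a double bond. Let us read the two ends slowly. On the left, C6 carries the methyl group and the amino group and is double-bonded to C7; C5 carries two hydroxyl groups, and O1 belongs to one of them. On the right, C6 carries the methyl group, the amino group and the hydroxyl group of O1, while C5 keeps its other hydroxyl group and is double-bonded to C7. So O1 passes from C5 to C6, with C7 standing between them and keeping its hydrogen. At the saddle point the reacting atoms O1, C5, C7 and C6 form a ring of four atoms.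

We have that saddle point and the minima on both sides from an optimisation at B3LYP-D3(BJ)/def2-SVP in the gas phase; every other level we take up is a single point on those geometries. Three questions stand open on the board. How high is the barrier at the level of the optimisation? What does each of the other levels give for it, and for the reaction energy? And how large is each shift against the level of the optimisation?

What follows is electronic energy at B3LYP-D3(BJ)/def2-SVP in the gas phase wherever nothing else is named, with each barrier counted from the minimum at the reactant end of the path. For the passage of O1 from C5 to C6, the calculation gives a barrier of 55.0 kcal/mol in electronic energy above the minimum at the reactant end of the path at B3LYP-D3(BJ)/def2-SVP in the gas phase. The step as a whole comes with a 3.2 kcal/mol reaction energy in electronic energy between the minima at the two ends of the path at B3LYP-D3(BJ)/def2-SVP in the gas phase.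

Now we hold the geometries still and change the level. We begin with B3LYP/def2-SVP. Taking O1 across to C6 here costs a barrier of 56.2 kcal/mol in electronic energy above the minimum at the reactant end of the path at B3LYP/def2-SVP//B3LYP-D3(BJ)/def2-SVP in the gas phase. The same step carries a 3.6 kcal/mol reaction energy in electronic energy between the minima at the two ends of the path at B3LYP/def2-SVP//B3LYP-D3(BJ)/def2-SVP in the gas phase. In electronic energy in the gas phase, the change from B3LYP-D3(BJ)/def2-SVP to B3LYP/def2-SVP//B3LYP-D3(BJ)/def2-SVP raises the barrier, counted from the minimum at the reactant end of the path, by 1.3 kcal/mol.

What of M06-2X/def2-TZVP, on the same saddle point and the same minima? The ring of O1, C5, C7 and C6 at the saddle point now stands at a barrier of 58.8 kcal/mol in electronic energy above the minimum at the reactant end of the path at M06-2X/def2-TZVP//B3LYP-D3(BJ)/def2-SVP in the gas phase. Beside it we write a 2.4 kcal/mol reaction energy in electronic energy between the minima at the two ends of the path at M06-2X/def2-TZVP//B3LYP-D3(BJ)/def2-SVP in the gas phase. In electronic energy in the gas phase, the change from B3LYP-D3(BJ)/def2-SVP to M06-2X/def2-TZVP//B3LYP-D3(BJ)/def2-SVP raises the barrier, counted from the minimum at the reactant end of the path, by 3.8 kcal/mol.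

And what of ωB97M-V/def2-TZVP, again on the same saddle point and the same minima? The crossing of O1 from C5 to C6 comes to a barrier of 54.5 kcal/mol in electronic energy above the minimum at the reactant end of the path at ωB97M-V/def2-TZVP//B3LYP-D3(BJ)/def2-SVP in the gas phase. The step itself carries a 2.1 kcal/mol reaction energy in electronic energy between the minima at the two ends of the path at ωB97M-V/def2-TZVP//B3LYP-D3(BJ)/def2-SVP in the gas phase. In electronic energy in the gas phase, the change from B3LYP-D3(BJ)/def2-SVP to ωB97M-V/def2-TZVP//B3LYP-D3(BJ)/def2-SVP moves the barrier, counted from the minimum at the reactant end of the path, by 0.5 kcal/mol, which counts as about the same.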